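In `CCC[c:8]1nc[cH:5][n:4][n:1]1.C1CC1[C:7]#[CH:3]>>CCC[c:8]1nc[cH:5][c:7](C2CC2)[cH:3]1.[N:4]#[N:1]` two carbon-carbon bonds have to form, C8-C3 and C5-C7, and two bonds have to break, C8-N1 and N4-C5. The six-membered ring of the starting heterocycle carries the propyl group on C8 and holds N1 and N4 as direct neighbours. The alkyne carries its cyclopropyl group on C7 and its hydrogen on C3. Its two carbons bridge C8 and C5, so a new six-membered ring closes, with C3 and C7 in the places of N1 and N4, and those two nitrogen atoms leave as dinitrogen. How high is the saddle point on the way to these products, and how much does that height depend on what is counted and on the level of theory?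

As drawn, from left to right, this step is a Diels-Alder reaction of a triazine or pyridazine with an alkyne in which dinitrogen leaves in the same kinetic step. From the saddle point the path followed at this level leads down to the aromatic ring and dinitrogen and passes the bicyclic adduct's geometry without stopping at a minimum.

For what follows, energies are given in electronic energy at ωB97M-V/def2-TZVP//B3LYP-D3(BJ)/def2-SVP in the gas phase and a barrier is counted from the separated molecules, unless something else is named. The calculation assigns the step a barrier of 23.0 kcal/mol in electronic energy above the separated molecules at ωB97M-V/def2-TZVP//B3LYP-D3(BJ)/def2-SVP in the gas phase. Zero-point energy is the vibrational energy that a molecule retains even in its lowest vibrational state. With this term included, the step shows a barrier of 23.8 kcal/mol in electronic energy with zero-point energy above the separated molecules at ωB97M-V/def2-TZVP//B3LYP-D3(BJ)/def2-SVP in the gas phase. At B3LYP-D3(BJ)/def2-SVP in the gas phase, electronic energy with zero-point energy in place of electronic energy moves the barrier, counted from the separated molecules, by 0.8 kcal/mol: the two values count as about the same. Enthalpy comes next, with a barrier of 23.2 kcal/mol in enthalpy above the separated molecules at ωB97M-V/def2-TZVP//B3LYP-D3(BJ)/def2-SVP in the gas phase. At B3LYP-D3(BJ)/def2-SVP in the gas phase, enthalpy in place of electronic energy moves the barrier, counted from the separated molecules, by 0.2 kcal/mol: the two values count as about the same. Free energy brings in a barrier of 37.3 kcal/mol in free energy (harmonic, 1 atm) above the separated molecules at ωB97M-V/def2-TZVP//B3LYP-D3(BJ)/def2-SVP in the gas phase. At B3LYP-D3(BJ)/def2-SVP in the gas phase, free energy (harmonic, 1 atm) in place of electronic energy raises the barrier, counted from the separated molecules, by 14.3 kcal/mol. A different treatment of the low modes leads to a barrier of 37.6 kcal/mol in free energy (low modes after Grimme, 1 atm) above the separated molecules at ωB97M-V/def2-TZVP//B3LYP-D3(BJ)/def2-SVP in the gas phase. Changing the standard state leads to a barrier of 35.4 kcal/mol in free energy (harmonic, 1 M) above the separated molecules at ωB97M-V/def2-TZVP//B3LYP-D3(BJ)/def2-SVP in the gas phase. Both changes at once lead to a barrier of 35.7 kcal/mol in free energy (low modes after Grimme, 1 M) above the separated molecules at ωB97M-V/def2-TZVP//B3LYP-D3(BJ)/def2-SVP in the gas phase.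

How far does the barrier move between levels of theory? Keeping the structures of the saddle point and of the minima on both sides as B3LYP-D3(BJ)/def2-SVP gave them, the barrier in electronic energy above the separated molecules in the gas phase is 19.7 kcal/mol at B3LYP-D3(BJ)/def2-SVP, 22.7 kcal/mol at B3LYP-D3(BJ)/def2-TZVP, 25.7 kcal/mol at ωB97X-D/def2-TZVP and 23.0 kcal/mol at ωB97M-V/def2-TZVP. Two of these levels can be set against the level of the geometries. From B3LYP-D3(BJ)/def2-SVP to B3LYP-D3(BJ)/def2-TZVP//B3LYP-D3(BJ)/def2-SVP the barrier, counted from the separated molecules, rises by 3.0 kcal/mol; both barriers are in electronic energy in the gas phase. From B3LYP-D3(BJ)/def2-SVP to ωB97X-D/def2-TZVP//B3LYP-D3(BJ)/def2-SVP the barrier, counted from the separated molecules, rises by 6.0 kcal/mol; both barriers are in electronic energy in the gas phase.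

Where does the step lead? The step has a reaction energy that comes to -94.6 kcal/mol in electronic energy between the minima at the two ends of the path at B3LYP-D3(BJ)/def2-SVP in the gas phase. The path has a reaction energy that comes to -97.5 kcal/mol in electronic energy between the minima at the two ends of the path at ωB97M-V/def2-TZVP//B3LYP-D3(BJ)/def2-SVP in the gas phase.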